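Which bonds have to be made and which have to give up a bond order in `C[C:5](Cl)=[C:6]=O.C1C[CH:4]=[CH:1]1>>C[C@:5]1(Cl)[C:6](=O)[C@@H:1]2CC[C@H:4]12`? You make C5-C4 and C6-C1; C5-C6 drops to a single bond, and C1-C4 drops to a single bond. As drawn, from left to right, this step is a [2+2] cycloaddition of a ketene with an alkene to a cyclobutanone.

Now take the partners one at a time. What is `C[C:5](Cl)=[C:6]=O`? It is the ketene. C5 carries a methyl group and a chlorine atom and is double-bonded to C6, and C6 is double-bonded to C5 on one side and to the oxygen atom on the other. Neither of these two carbon atoms bears a hydrogen.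

And `C1C[CH:4]=[CH:1]1`? That is the alkene, cyclobutene: a ring of four carbon atoms in which C1 and C4 are joined by the double bond. Each of them carries one hydrogen and is bonded to a methylene group, and the two methylene groups are joined to one another. In the drawn alkene, C1 and C4 carry the same atoms.

Which end goes to which? C5, with its methyl group and chlorine atom, bonds to C4, and C6, with its oxygen, bonds to C1.

What is new in `C[C@:5]1(Cl)[C:6](=O)[C@@H:1]2CC[C@@H:4]21`? A new ring of four atoms, C5, C6, C1 and C4, which shares the C1-C4 bond with the original ring. C5 now bears methyl, chlorine, C6 and C4; C6 is the carbonyl carbon; C1 and C4 each retain their hydrogen. The product is drawn with a defined configuration at C5, C1 and C4.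

Gas phase, electronic energies, barriers from the separated molecules; the geometries come from B3LYP-D3(BJ)/def2-SVP. At B3LYP-D3(BJ)/def2-SVP this step's barrier is 7.1 kcal/mol, at B3LYP-D3(BJ)/def2-TZVP 11.3 kcal/mol: a move by +4.2 kcal/mol. Over 87 steps of the class, computed alike, that change has a median of +2.9 kcal/mol; its middle eight tenths run from +2.0 kcal/mol to +4.0 kcal/mol: this step lies over the upper end of that span. What to allow for on a next step of this class computed alike: 1.1 kcal/mol around the barrier at B3LYP-D3(BJ)/def2-SVP with the class's median added, as in eight of ten or more of these steps. For this step the sum is 10.0 kcal/mol and the barrier at B3LYP-D3(BJ)/def2-TZVP 11.3 kcal/mol: 1.3 kcal/mol apart, outside the allowance; with nothing added the two barriers lie 4.2 kcal/mol apart; this step is itself among the 87 steps counted.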